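`C/[CH:9]=[CH:4]/[CH2:1][O:6]/[CH:5]=[CH:8]/c1ccc([N+](=O)[O-])cc1`

How high is the barrier of this step, and how far does the number differ from one level of theory to another?

Let's begin with the ring of six reacting atoms at the saddle point, the ring in which the bonds change: C1, C4, C9, C8, C5 and O6. Here is the step as drawn: `C/[CH:9]=[CH:4]/[CH2:1][O:6]/[CH:5]=[CH:8]/c1ccc([N+](=O)[O-])cc1>>C[C@@H:9]([CH:4]=[CH2:1])[C@H:8](c1ccc([N+](=O)[O-])cc1)[CH:5]=[O:6]`. Read the left side atom by atom. In the reactant these atoms stand in an open chain. C9 carries the methyl group and is double-bonded to C4, C4 is joined to C1, C1 to O6 and O6 to C5, and C5 is double-bonded to C8, which carries the nitro-substituted benzene ring. Now read across to the right side. C8-C9 forms and O6-C1 breaks. C5-O6 rises to a double bond and C1-C4 rises to a double bond, while C8-C5 drops to a single bond and C4-C9 drops to a single bond. At the saddle point the six atoms lie roughly as in the boat form of cyclohexane.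

The step drawn here, read from left to right, is a Claisen-type [3,3]-sigmatropic rearrangement of an allyl vinyl or allyl aryl ether, sulfide or amine.

The geometries come from B3LYP-D3(BJ)/def2-SVP: the saddle point and the minima on both sides were optimised there, and each other level below is a single point on those geometries. Two questions stay open. How high does the saddle point stand above the reactant at each level? And what does each level give for the product against the reactant?

Unless the sentence names something else, read every energy as electronic energy at B3LYP-D3(BJ)/def2-SVP in the gas phase and every barrier as measured from the reactant at its lowest located minimum. Start with the level of the optimisation itself, where the step has a barrier of 27.3 kcal/mol above the reactant at its lowest located minimum, in electronic energy at B3LYP-D3(BJ)/def2-SVP in the gas phase. The same step comes with a -8.7 kcal/mol reaction energy between the reactant and the product, each at its lowest located minimum, in electronic energy at B3LYP-D3(BJ)/def2-SVP in the gas phase.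

Now take PBE0-D3(BJ)/def2-SVP, with the same basis set. On those geometries the step has a barrier of 31.3 kcal/mol above the reactant at its lowest located minimum, in electronic energy at PBE0-D3(BJ)/def2-SVP//B3LYP-D3(BJ)/def2-SVP in the gas phase. Beside it stands a -9.7 kcal/mol reaction energy between the reactant and the product, each at its lowest located minimum, in electronic energy at PBE0-D3(BJ)/def2-SVP//B3LYP-D3(BJ)/def2-SVP in the gas phase. With B3LYP-D3(BJ)/def2-SVP as the reference, PBE0-D3(BJ)/def2-SVP//B3LYP-D3(BJ)/def2-SVP gives a barrier, counted from the reactant at its lowest located minimum, that is 4.0 kcal/mol higher, in electronic energy in the gas phase.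

Next comes M06-2X/6-311+G(d,p). Here the step shows a barrier of 34.2 kcal/mol above the reactant at its lowest located minimum, in electronic energy at M06-2X/6-311+G(d,p)//B3LYP-D3(BJ)/def2-SVP in the gas phase. For the two ends of the step there is a -11.5 kcal/mol reaction energy between the reactant and the product, each at its lowest located minimum, in electronic energy at M06-2X/6-311+G(d,p)//B3LYP-D3(BJ)/def2-SVP in the gas phase. With B3LYP-D3(BJ)/def2-SVP as the reference, M06-2X/6-311+G(d,p)//B3LYP-D3(BJ)/def2-SVP gives a barrier, counted from the reactant at its lowest located minimum, that is 6.9 kcal/mol higher, in electronic energy in the gas phase.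

Two levels remain, and they share one functional. Take ωB97X-D/6-311+G(d,p) now. On the same geometries the calculation yields a barrier of 32.1 kcal/mol above the reactant at its lowest located minimum, in electronic energy at ωB97X-D/6-311+G(d,p)//B3LYP-D3(BJ)/def2-SVP in the gas phase. With it goes a -13.6 kcal/mol reaction energy between the reactant and the product, each at its lowest located minimum, in electronic energy at ωB97X-D/6-311+G(d,p)//B3LYP-D3(BJ)/def2-SVP in the gas phase. With B3LYP-D3(BJ)/def2-SVP as the reference, ωB97X-D/6-311+G(d,p)//B3LYP-D3(BJ)/def2-SVP gives a barrier, counted from the reactant at its lowest located minimum, that is 4.8 kcal/mol higher, in electronic energy in the gas phase.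

The remaining level is ωB97X-D/def2-TZVP, with another basis set. The calculation arrives at a barrier of 33.8 kcal/mol above the reactant at its lowest located minimum, in electronic energy at ωB97X-D/def2-TZVP//B3LYP-D3(BJ)/def2-SVP in the gas phase. Alongside it we have a -11.7 kcal/mol reaction energy between the reactant and the product, each at its lowest located minimum, in electronic energy at ωB97X-D/def2-TZVP//B3LYP-D3(BJ)/def2-SVP in the gas phase. With B3LYP-D3(BJ)/def2-SVP as the reference, ωB97X-D/def2-TZVP//B3LYP-D3(BJ)/def2-SVP gives a barrier, counted from the reactant at its lowest located minimum, that is 6.5 kcal/mol higher, in electronic energy in the gas phase.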